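In `CC(C)[C:6]#[N+:3][O-:9].O=C[C:1](Cl)=[CH2:8]>>CC(C)[C:6]1=[N:3][O:9][C@:1](Cl)(C=O)[CH2:8]1` the bonds to be made are C6-C8 and O9-C1, and none has to be broken outright. C8-C1 drops to a single bond. C6-N3 is drawn as a triple bond on the left and as a double bond on the right. N3-O9 is drawn as a single bond on both sides.

What do the two partners bring to this? In the first, C6 carries the isopropyl group and is joined to N3, and N3 is joined to O9; N3 bears a formal positive charge and O9 a formal negative one. The second is a terminal alkene: C8 is its methylene end, and C1 carries the chlorine and the aldehyde group.

Which end of one partner meets which end of the other? C6 binds the methylene end C8, and O9 binds C1, the carbon with the chlorine and the aldehyde group. The chain C6, N3, O9, C1, C8 closes on itself, and the product holds a five-membered ring with a double bond between C6 and N3. Neither formal charge remains on the right-hand side. C1 now has four different neighbours, namely the chlorine, the aldehyde carbon, O9 and C8, and the product is drawn with one configuration at that centre.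

How many saddle points lie on the way? The calculation has one: both new bonds belong to the same step. At the transition state, where the aldehyde's carbonyl group is s-cis to the reacting C8-C1 double bond, the reacting atoms form a ring of five atoms.

How high is the barrier of this step?

No structure was relaxed in a solvent: each number there rests on single points at the gas-phase geometries and is set against the gas phase; energies are electronic, at B3LYP-D3(BJ)/def2-SVP, the barrier counted from the complex of the two partners; 0.5 kcal/mol or less counts as about the same. The calculation gives this step a barrier of 11.8 kcal/mol in the gas phase. The isopropyl group stays on C6 throughout the step. With the conductor-like model, acetonitrile lowers the barrier by 1.0 kcal/mol; toluene lowers it by 0.6 kcal/mol. The chlorine and the aldehyde group stay on C1 throughout the step. With SMD, acetonitrile lowers the barrier by 1.4 kcal/mol; toluene lowers it by 0.6 kcal/mol. Which of the two continuum models is used, the conductor-like one or SMD, moves the barrier by no more than 0.5 kcal/mol for either solvent.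

By charge is meant the IAO charge. The labelled atoms are C6, N3 and O9 of the first partner and C1 and C8 of the alkene; at them C6-C8 and O9-C1 form, C8-C1 drops to a single bond, C6-N3 is drawn triple on the left and double on the right, and N3-O9 is drawn single on both sides. The labelled atoms bear about as much charge, whatever its sign, at the transition state as at the reactant end of the path. In every 100 steps computed alike whose labelled atoms bear about as much charge, signs aside, at the transition state, acetonitrile in the conductor-like model lowers the barrier in 51, raises it in 16 and leaves it about the same in 33: this step belongs to the 51 with the lower barrier; in SMD acetonitrile lowers this step's barrier.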